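What barriers do the four paths open to `FC(F)(F)/[CH:1]=[CH:6]/[CH:4]=[CH2:8]` and `CC(=O)OC[CH:5]=[O:7]` show, and what sets their transition states apart?

Two new bonds have to be made, and the atoms they join define the fork. On the meta paths C8-C5 and C1-O7 form, as drawn in `FC(F)(F)/[CH:1]=[CH:6]/[CH:4]=[CH2:8].CC(=O)OC[CH:5]=[O:7]>>CC(=O)OC[C@@H:5]1[CH2:8][CH:4]=[CH:6][C@H:1](C(F)(F)F)[O:7]1`. On the ortho paths C1-C5 and C8-O7 form, as drawn in `FC(F)(F)/[CH:1]=[CH:6]/[CH:4]=[CH2:8].CC(=O)OC[CH:5]=[O:7]>>CC(=O)OC[C@@H:5]1[C@@H:1](C(F)(F)F)[CH:6]=[CH:4][CH2:8][O:7]1`. Whichever pairing is taken, C5-O7 drops to a single bond, C1-C6 and C4-C8 drop to single bonds, and C4-C6 rises to a double bond. The product ring has six atoms, O7 among them, with the trifluoromethyl group on C1 and the acetoxymethyl group on C5. In the meta products C1 is bonded to O7; in the ortho products C1 is bonded to C5.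

Each pairing has an endo and an exo path. The meta pairing leads to `CC(=O)OC[C@@H]1CC=C[C@H](C(F)(F)F)O1` on the endo path and to `CC(=O)OC[C@@H]1CC=C[C@@H](C(F)(F)F)O1` on the exo path. The ortho pairing leads to `CC(=O)OC[C@H]1OCC=C[C@@H]1C(F)(F)F` on the exo path and to `CC(=O)OC[C@H]1OCC=C[C@H]1C(F)(F)F` on the endo path. On all four paths the reacting atoms form a ring of six atoms at the transition state.

Several questions are open. How far have the forming bonds come at each transition state? How high is each barrier? Which of the two ortho paths comes out ahead? How evenly do the two new bonds of a path form?

Charges are IAO charges and bond orders are Wiberg bond orders in the IAO basis, at B3LYP-D3(BJ)/def2-SVP. Along the meta pairing, the two forming bonds have made 42% of their change in bond order on average at the transition state of the endo meta path, and the two forming bonds have made 43% of their change in bond order on average at the transition state of the exo meta path. Along the ortho pairing, the two forming bonds have made 43% of their change in bond order on average at the transition state of the exo ortho path, and the two forming bonds have made 43% of their change in bond order on average at the transition state of the endo ortho path. As for the position on the path, the transition state is central in all four paths.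

Now the height of each barrier. What follows is electronic energy at ωB97M-V/def2-TZVP on geometries from B3LYP-D3(BJ)/def2-SVP in the gas phase, with each barrier counted from the separated molecules, wherever nothing else is named. Set side by side, in rising order of the barrier in electronic energy above the separated molecules at ωB97M-V/def2-TZVP//B3LYP-D3(BJ)/def2-SVP in the gas phase: the endo ortho path, 23.1 kcal/mol; the exo ortho path, 24.9 kcal/mol, and the endo meta path, 25.1 kcal/mol, and the exo meta path, 25.6 kcal/mol, about the same. The four values span a range of 2.5 kcal/mol between the lowest and the highest value of the barrier in electronic energy above the separated molecules at ωB97M-V/def2-TZVP//B3LYP-D3(BJ)/def2-SVP in the gas phase in the series.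

For the ortho pair, the barrier in electronic energy above the separated molecules at ωB97M-V/def2-TZVP//B3LYP-D3(BJ)/def2-SVP in the gas phase of the endo ortho path lies 1.8 kcal/mol below that of the exo ortho path. On that comparison, the endo ortho path is favoured over the exo ortho path, of the paths computed. Turning to the two endo paths, the barrier in electronic energy above the separated molecules at ωB97M-V/def2-TZVP//B3LYP-D3(BJ)/def2-SVP in the gas phase of the endo meta path lies 2.0 kcal/mol above that of the endo ortho path. Across the pairings and the names, the barrier in electronic energy above the separated molecules at ωB97M-V/def2-TZVP//B3LYP-D3(BJ)/def2-SVP in the gas phase of the exo meta path lies 2.5 kcal/mol above that of the endo ortho path.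

What do the atoms of the new carbon-carbon bond carry at the transition state? That bond joins C5 to C8 on the meta paths, and the endo meta structure has a charge of -0.29 e on C8 at the transition state of the endo meta path beside a charge of 0.16 e on C5. It joins C5 to C1 on the ortho paths, and the endo ortho structure has a charge of -0.23 e on C1 at the transition state of the endo ortho path beside a charge of 0.17 e on C5. The oxygen O7 carries a charge of -0.44 e on O7 at the transition state of the endo meta path and a charge of -0.42 e on O7 at the transition state of the endo ortho path.

How evenly do the two new bonds form? In rising order of the synchronicity at the transition state: the endo meta path, 0.86, and the exo meta path, 0.86, about the same; the exo ortho path, 0.94, and the endo ortho path, 0.97, about the same.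

Now the ortho pair once more, in a second set of barriers. Its exo member has a 16.8 kcal/mol barrier in electronic energy above the separated molecules at B3LYP-D3(BJ)/def2-SVP in the gas phase on the exo ortho path. Its endo member has a 15.8 kcal/mol barrier in electronic energy above the separated molecules at B3LYP-D3(BJ)/def2-SVP in the gas phase on the endo ortho path.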